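At the reactant end of the path two separate molecules lie side by side: `COc1ccc([C:7]#[N+:3][O-:8])cc1`, in which C7 is triply bonded to N3 and N3 carries the negatively charged O8, and `CS[CH:4]=[CH2:9]`, in which C4 bears the methylthio group and C9 is the methylene end of the double bond. The product `COc1ccc([C:7]2=[N:3][O:8][CH2:9][C@H:4]2SC)cc1` holds a ring of five atoms, C7, N3, O8, C9 and C4. Reading the two sides against each other gives the bond changes. C7-C4 forms and O8-C9 forms. C7-N3 drops to a double bond, and C4-C9 drops to a single bond. C4 becomes a stereocentre that carries the methylthio group next to the aryl-bearing C7.

Three questions are open. Does the ring close in a single event or by way of an intermediate? Where on the way does the energy maximum lie? How high is it?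

A measure of bonding is needed to follow the atoms: by bond order is meant the Wiberg bond order in the IAO basis. An energy scale is needed as well: barriers are counted from the complex of the two partners; unless something else is named they are given in electronic energy, in the gas phase, at B3LYP-D3(BJ)/def2-SVP.

On the course of the reaction, the path runs in one stage. The reacting atoms form a ring of five atoms at the saddle point, the same five that make up the ring of the product. As to its location, the transition state comes at 37% of the stretch of the path in which the bonds change; judged by how far the bond changes have come, the transition state is early. The top of the profile corresponds to a barrier in electronic energy above the complex of the two partners at B3LYP-D3(BJ)/def2-SVP in the gas phase that comes to 20.2 kcal/mol. A single-point energy on the same geometry yields a barrier in electronic energy above the complex of the two partners at ωB97M-V/def2-TZVP//B3LYP-D3(BJ)/def2-SVP in the gas phase that comes to 22.6 kcal/mol.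

Beyond the saddle point the quantities to watch are the two separations across the gap between the partners, carbon to carbon on one side and oxygen to carbon on the other, each with its bond order. In the middle of the stretch, at 52% of the stretch of the path in which the bonds change the electronic energy at B3LYP-D3(BJ)/def2-SVP in the gas phase is 17.1 kcal/mol above the complex of the two partners, with C7-C4 at 2.05 Å (bond order 0.52), O8-C9 at 2.10 Å (0.44). How far through the stretch does each new bond stand at the midpoint of its own change? For the carbon-carbon bond, C7-C4 reaches half of its change at 50% of the stretch of the path in which the bonds change. For the oxygen-carbon bond, O8-C9 reaches half of its change at 55% of that stretch.

What remains to be looked at is the product end, where the five atoms are joined into the heterocycle and the two new contacts have the lengths of ring bonds. The calculation finds that at 99% of the stretch of the path in which the bonds change the electronic energy at B3LYP-D3(BJ)/def2-SVP in the gas phase is 24.1 kcal/mol below the complex of the two partners, with C7-C4 at 1.60 Å (bond order 0.95), O8-C9 at 1.58 Å (0.87).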